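What sits at the reacting atoms? In `[CH2:9]=[CH:6]O`, C6 carries a hydroxyl group and one hydrogen, and the atom next to it, C9, is a methylene end; a double bond joins the two. In `CC[CH:3]=O`, C3 is the carbonyl carbon: it carries the oxygen, an ethyl group and the hydrogen H3.

Which bonds must change to reach `CC[C:3](=O)[CH2:9][CH2:6]O`? Two bonds form and one breaks. The C3-H3 bond breaks, and H3 ends up on C6, where the new bond C6-H3 forms. The new bond C9-C3 joins the two carbon chains, and C6-C9 drops to a single bond. C3 keeps its oxygen and its ethyl group and now carries C9 in place of H3, while C6 keeps its hydroxyl group and has two hydrogens.

What shape does this take at the saddle point? There the reacting atoms C3, H3, C6 and C9 form a ring of four atoms.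

Where do the structures come from? The saddle point and the minima on both sides were optimised at B3LYP-D3(BJ)/def2-SVP in the gas phase. The levels B3LYP/def2-SVP, M06-2X/def2-TZVP and ωB97M-V/def2-TZVP are single points on those structures. Two questions are open: how high is this saddle point, and how far does its height differ from level to level? Barriers are counted from the separated molecules; unless something else is named they are given in electronic energy, in the gas phase, at B3LYP-D3(BJ)/def2-SVP.

What does the dispersion term do? In the calculation, at B3LYP-D3(BJ)/def2-SVP, in electronic energy, the D3(BJ) dispersion term lowers the barrier, counted from the separated molecules, by 4.7 kcal/mol.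

What happens when functional and basis set are both changed? The next level answers this: going from B3LYP-D3(BJ)/def2-SVP to M06-2X/def2-TZVP//B3LYP-D3(BJ)/def2-SVP, in electronic energy in the gas phase, raises the barrier, counted from the separated molecules, by 3.1 kcal/mol.

And with a further functional on that same basis set? The last level in the series gives this: going from B3LYP-D3(BJ)/def2-SVP to ωB97M-V/def2-TZVP//B3LYP-D3(BJ)/def2-SVP, in electronic energy in the gas phase, raises the barrier, counted from the separated molecules, by 3.1 kcal/mol.

That leaves the heights themselves. How high does the saddle point stand at each level?

Keeping the structures of the saddle point and of the minima on both sides as B3LYP-D3(BJ)/def2-SVP gave them, the barrier in electronic energy above the separated molecules in the gas phase is 48.0 kcal/mol at B3LYP-D3(BJ)/def2-SVP, 52.7 kcal/mol at B3LYP/def2-SVP, 51.1 kcal/mol at M06-2X/def2-TZVP and 51.1 kcal/mol at ωB97M-V/def2-TZVP.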